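`C/[N:1]=[N+:9](\C)[N-:8]C1CC1.C[CH:6]=[CH2:5]`

Study notes on one step, for my later self. The ring to keep in view has five atoms: N1, N9 and N8 from one partner, C5 and C6 from the other. Drawn out, the reaction is `C/[N:1]=[N+:9](\C)[N-:8]C1CC1.C[CH:6]=[CH2:5]>>C[N:1]1[N:9](C)[N:8](C2CC2)[C@@H:6](C)[CH2:5]1`. The step drawn here, read from left to right, is a 1,3-dipolar cycloaddition of an azimine to an alkene.

Reading the partners: in `C/[N:1]=[N+:9](\C)[N-:8]C1CC1`, N1 carries a methyl group and a double bond to N9, N9 carries the second methyl group and the formal positive charge, and N8 carries the cyclopropyl group and the formal negative charge. In `C[CH:6]=[CH2:5]`, C5 is the methylene end of the double bond and C6 carries the methyl group. The right side of the arrow, `C[N:1]1[N:9](C)[N:8](C2CC2)[C@@H:6](C)[CH2:5]1`, is a five-membered ring running N1, N9, N8, C6, C5, with no formal charges. N8 keeps its cyclopropyl group, and N1 and N9 keep their methyl groups.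

Two bonds form, N1-C5 and N8-C6. N1-N9 drops to a single bond, and C5-C6 drops to a single bond. So the terminal nitrogen N1 meets the methylene end C5, and N8 meets the carbon with the methyl group. The transition state in this calculation is endo, with that methyl group as the reference. What stays open is how the two new bonds share the path and how high the path climbs.

Conventions for these notes: unless the sentence names something else, read every energy as electronic energy at B3LYP-D3(BJ)/def2-SVP in the gas phase and every barrier as measured from the complex of the two partners. Also, the bond orders are of Wiberg's kind, in the IAO basis and the charges are IAO charges.

The atoms to watch are N1 with C5 and N8 with C6: at 2% of the stretch of the path in which the bonds change, the electronic energy at B3LYP-D3(BJ)/def2-SVP in the gas phase is 7.6 kcal/mol above the complex of the two partners, with N1-C5 at 2.61 Å (bond order 0.06), N8-C6 at 2.68 Å (0.05).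

Do N1-C5 and N8-C6 change together or one after the other? Along the path N1-C5 and N8-C6 change together. The path runs in one stage. Per bond, N1-C5 reaches half of its change at 56% of the stretch of the path in which the bonds change, and N8-C6 reaches half of its change at 57% of that stretch.

Where does the transition state lie on this stretch? The transition state lies at 50% of that stretch. How far have the bond changes come by then? Judged by how far the bond changes have come at the transition state, 41% on average (under 40% early, over 60% late), the transition state is central; the per cent of the stretch says where it lies on the way, which is another measure.

How high is the barrier? The calculation gives a 20.3 kcal/mol barrier above the complex of the two partners, in electronic energy at B3LYP-D3(BJ)/def2-SVP in the gas phase. Beside it stands a 23.0 kcal/mol barrier above the complex of the two partners, in electronic energy at ωB97M-V/def2-TZVP//B3LYP-D3(BJ)/def2-SVP in the gas phase.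

Which of N1-C5 and N8-C6 has come further at the transition state? At the transition state, N1-C5 and N8-C6 are about equally far along. Back to N1 with C5 and N8 with C6 at that saddle point: at 50% of the stretch of the path in which the bonds change, the electronic energy at B3LYP-D3(BJ)/def2-SVP in the gas phase is 20.3 kcal/mol above the complex of the two partners, with N1-C5 at 2.09 Å (bond order 0.43), N8-C6 at 2.15 Å (0.39).

From the point at 50% of that stretch the energy has 44.1 kcal/mol yet to fall to the minimum at the product end of the path. The calculation closes on a reaction energy that comes to -23.8 kcal/mol between the minima at the two ends of the path, in electronic energy at B3LYP-D3(BJ)/def2-SVP in the gas phase.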